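Which bonds have to be made and broken to get across `C[N+:6](=[CH2:7])[C-:8](C#N)[C:1](C1CCC1)=[O:2]>>C[N:6]1[CH2:7][O:2][C:1](C2CCC2)=[C:8]1C#N`?

The step drawn here, read from left to right, is a ring closure of an acyl azomethine ylide to a 4-oxazoline.

One bond has to be made: C7-O2, between the methylene carbon and the carbonyl oxygen. No pair of bonded atoms comes apart in the drawing; the other changes lie in bond multiplicity.

What is the molecule on the left? In the reactant `[CH2:7]=[N+:6](C)[C-:8](C#N)[C:1](=[O:2])C1CCC1` the reacting atoms form an open chain, running C7, N6, C8, C1, O2, with a double bond at each end of that chain, a formal plus charge on N6 and a formal minus charge on C8.

And the molecule on the right? The product `C[N:6]1[CH2:7][O:2][C:1](C2CCC2)=[C:8]1C#N` carries no formal charges, and its oxazoline ring has five members, one of them nitrogen and one oxygen. In the drawing, N6-C7 drops to a single bond, C1-O2 drops to a single bond, and C8-C1 rises to a double bond.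

What sits at the reacting atoms? C7 carries two hydrogens, N6 a methyl group, C8 a cyano group and C1 a cyclobutyl group.

Both reaction energies are taken between the reactant and the product, each at its lowest located minimum, the reactant side's energy being taken off the product side's; throughout this class one molecule becomes another; a single level serves throughout, B3LYP-D3(BJ)/def2-SVP in the gas phase, for geometries and harmonic frequencies too; 298.15 K, every species an ideal gas at 1 atm; the entropy term means minus the temperature times the entropy of the product side less that of the reactant side, so lost entropy shows as a plus. This step's reaction energy: -2.7 kcal/mol in electronic energy, -1.3 kcal/mol in free energy; the correction is +1.4 kcal/mol. The number of molecules stays the same, so translation and nearly all rotation carry over: the entropy term alone comes to +0.7 kcal/mol; the remaining +0.7 kcal/mol of the correction comes from zero-point energy and thermal enthalpy. Leaving the class aside and counting all 17,607 computed steps in which one molecule becomes another, none larger than 26 non-hydrogen atoms, the corrections have +0.1 kcal/mol as their median, and four in five of them lie from -1.6 kcal/mol to +3.1 kcal/mol; so the rule by the count of molecules reads, for a step of no known class: its electronic reaction energy unchanged, with 3.0 kcal/mol as the margin. The 55 steps counted for this class have their median correction at +1.3 kcal/mol, and four in five of the corrections lie between +0.8 kcal/mol and +1.8 kcal/mol; this step lies inside that range. The class's rule gives a further step's reaction energy in free energy as its electronic reaction energy plus 1.3 kcal/mol, and its margin is 0.5 kcal/mol (how far that range reaches from its median: at least four in five of the counted steps stay within that margin); a margin here is on the correction alone, not on the reaction energy's own accuracy. Worked on this step, the rule by the count of molecules keeps -2.7 kcal/mol; the calculation has -1.3 kcal/mol; the two lie 1.4 kcal/mol apart, inside the count's margin of 3.0 kcal/mol. With the class known, -2.7 kcal/mol plus 1.3 kcal/mol comes to -1.4 kcal/mol, which leaves 0.1 kcal/mol to the computed -1.3 kcal/mol, inside the class's margin of 0.5 kcal/mol; here the class's rule comes nearer.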